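`FC(F)[C@H:5]([O:6][CH:8]=[CH2:3])[CH:9]=[CH2:1]`

One bond has to be made, C3-C1, and one has to be broken, O6-C5. The starting molecule is `FC(F)[C@H:5]([O:6][CH:8]=[CH2:3])[CH:9]=[CH2:1]`: O6 links the carbon C5, which bears the difluoromethyl group, to a vinyl group made of C8 and C3. C5 also carries a second vinyl group, C9 and C1. The product is `FC(F)/[CH:5]=[CH:9]/[CH2:1][CH2:3][CH:8]=[O:6]`.

What else must shift when these two bonds change? C1 and C3 are the two methylene ends of the molecule. Once they are joined, each of them has four single bonds in the drawn product. C3-C8 drops to a single bond, and so does C9-C1. C8-O6 rises to a double bond and gives the aldehyde group. C5-C9 rises to a double bond, next to the difluoromethyl group.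

What shape do the reacting atoms take at the saddle point? C1, C9, C5, O6, C8 and C3 form a ring of six atoms, and the shape found for it is a boat.

Three questions remain open. Do the making and the breaking run side by side, or does one of them go ahead of the other? Where on the path does the transition state lie? How high is the climb?

Two conventions are needed for the walk along the path. For the energies, the level is B3LYP-D3(BJ)/def2-SVP in the gas phase and the energies are given in electronic energy, unless something else is named; a barrier is counted from the minimum at the reactant end of the path. For the bonds, the bond orders are of Wiberg's kind, in the IAO basis.

The place to look on the way up is the pair of atoms C5 and O6, and beside it the gap from C3 to C1. In the calculation, at 23% of the stretch of the path in which the bonds change the electronic energy at B3LYP-D3(BJ)/def2-SVP in the gas phase is 25.8 kcal/mol above the minimum at the reactant end of the path, with C3-C1 at 2.63 Å (bond order 0.11), O6-C5 at 1.76 Å (0.63).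

Where does the top of the path lie? According to the computed path, the transition state comes at 41% of the stretch of the path in which the bonds change.

How high is that top? The saddle point stands at a barrier of 29.7 kcal/mol in electronic energy above the minimum at the reactant end of the path at B3LYP-D3(BJ)/def2-SVP in the gas phase. A single-point energy on the same geometry yields a barrier of 36.5 kcal/mol in electronic energy above the minimum at the reactant end of the path at ωB97M-V/def2-TZVP//B3LYP-D3(BJ)/def2-SVP in the gas phase.

Beyond the top, the same two distances are the thing to watch, and with them the two bond orders. There, at 51% of the stretch of the path in which the bonds change the electronic energy at B3LYP-D3(BJ)/def2-SVP in the gas phase is 28.7 kcal/mol above the minimum at the reactant end of the path, with C3-C1 at 2.34 Å (bond order 0.41), O6-C5 at 2.08 Å (0.26).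

What remains is the question of sequence for the two bonds. The computed bond orders settle it: along the path C3-C1 lags behind O6-C5.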